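Let us start with what is drawn on the board. In `CC(C)(C)[S-:1]` the sulfur S1 carries the negative charge and sits on a quaternary carbon with three methyl groups. In `[CH3:2][Br:4]` the carbon C2 bears three hydrogens and the bromine Br4, and nothing else. On the way to `[CH3:2][S:1]C(C)(C)C` and `[Br-:4]`, S1-C2 forms and C2-Br4 breaks, and the charge ends on bromine.

What would one say with only these drawings? The forecaster reasoned that a large, soft sulfur anion should be an excellent nucleophile toward this methyl carbon. It thought that the tert-butyl group should hamper the approach only slightly, since the attacked carbon carries nothing but hydrogens. It reasoned that a continuum medium should stabilise the thiolate only weakly, so the barrier was expected to be low for this kind of substitution. For the reaction energy, the forecaster argued that the new bond to sulfur should be stronger than the bond to bromine that is given up. It also thought that bromide should be the more stable anion in the medium, so the step was expected to run clearly toward the products.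

Now we need a convention: energies are given in electronic energy at ωB97M-V/def2-TZVP//B3LYP-D3(BJ)/ma-def2-SVP (with p functions on hydrogen) in a conductor-like polarizable continuum model of acetonitrile, unless something else is named, and a barrier is counted from the separated molecules; the geometries were optimised in that medium too. For our saddle point the calculation finds a barrier in electronic energy above the separated molecules at ωB97M-V/def2-TZVP//B3LYP-D3(BJ)/ma-def2-SVP (with p functions on hydrogen) in a conductor-like polarizable continuum model of acetonitrile that comes to 8.0 kcal/mol. On the height of that climb, the blind forecast of 9.0 kcal/mol for the barrier in electronic energy above the separated molecules at ωB97M-V/def2-TZVP//B3LYP-D3(BJ)/ma-def2-SVP (with p functions on hydrogen) in a conductor-like polarizable continuum model of acetonitrile lies 1.0 kcal/mol over the calculated value and counts as a hit. The two sides of the equation are separated by a reaction energy of -40.3 kcal/mol in electronic energy between the separate, relaxed molecules of the two sides at ωB97M-V/def2-TZVP//B3LYP-D3(BJ)/ma-def2-SVP (with p functions on hydrogen) in a conductor-like polarizable continuum model of acetonitrile. The blind forecast of -23.0 kcal/mol for the reaction energy in electronic energy between the separate, relaxed molecules of the two sides at ωB97M-V/def2-TZVP//B3LYP-D3(BJ)/ma-def2-SVP (with p functions on hydrogen) in a conductor-like polarizable continuum model of acetonitrile lies 17.3 kcal/mol over the calculated value.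

Now we turn to the kinds of energy in which a barrier can be quoted. As a start, going from electronic energy to electronic energy with zero-point energy at B3LYP-D3(BJ)/ma-def2-SVP (with p functions on hydrogen) in a conductor-like polarizable continuum model of acetonitrile moves the barrier, counted from the separated molecules, by 0.0 kcal/mol, which counts as about the same. Next, going from electronic energy to enthalpy at B3LYP-D3(BJ)/ma-def2-SVP (with p functions on hydrogen) in a conductor-like polarizable continuum model of acetonitrile moves the barrier, counted from the separated molecules, by 0.3 kcal/mol, which counts as about the same. With the free energy we have a barrier in free energy (harmonic, 1 atm) above the separated molecules at ωB97M-V/def2-TZVP//B3LYP-D3(BJ)/ma-def2-SVP (with p functions on hydrogen) in a conductor-like polarizable continuum model of acetonitrile that comes to 16.6 kcal/mol. Treating the low modes differently, we write down a barrier in free energy (low modes after Grimme, 1 atm) above the separated molecules at ωB97M-V/def2-TZVP//B3LYP-D3(BJ)/ma-def2-SVP (with p functions on hydrogen) in a conductor-like polarizable continuum model of acetonitrile that comes to 17.6 kcal/mol. The standard state of a free energy names the reference concentration or pressure at which every species is counted, and for dissolved species a molar concentration is the usual choice in place of a gas pressure. In that state the board shows a barrier in free energy (harmonic, 1 M) above the separated molecules at ωB97M-V/def2-TZVP//B3LYP-D3(BJ)/ma-def2-SVP (with p functions on hydrogen) in a conductor-like polarizable continuum model of acetonitrile that comes to 14.7 kcal/mol, and beside it a barrier in free energy (low modes after Grimme, 1 M) above the separated molecules at ωB97M-V/def2-TZVP//B3LYP-D3(BJ)/ma-def2-SVP (with p functions on hydrogen) in a conductor-like polarizable continuum model of acetonitrile that comes to 15.7 kcal/mol.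

What remains is the choice of functional on fixed geometries: with the saddle point and the minima on both sides kept as optimised at B3LYP-D3(BJ)/ma-def2-SVP (with p functions on hydrogen), the barrier in electronic energy above the separated molecules in a conductor-like polarizable continuum model of acetonitrile comes to 3.7 kcal/mol at B3LYP-D3(BJ)/ma-def2-SVP (with p functions on hydrogen), 2.4 kcal/mol at B3LYP-D3(BJ)/def2-TZVP, 7.4 kcal/mol at M06-2X/def2-TZVP, 8.6 kcal/mol at ωB97X-D/def2-TZVP and 8.0 kcal/mol at ωB97M-V/def2-TZVP.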